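`O=[C:7]([CH:4]=[N+:1]=[N-:5])[CH2:9]Cc1cc(F)cc(F)c1`

C9-C4 has to form, and C9-C7 and C4-N1 have to break, in this reaction as drawn: `O=[C:7]([CH:4]=[N+:1]=[N-:5])[CH2:9]Cc1cc(F)cc(F)c1>>[N:5]#[N:1].O=[C:7]=[CH:4][CH2:9]Cc1cc(F)cc(F)c1`. As drawn, from left to right, this step is a Wolff rearrangement.

The left side is one molecule, the diazo ketone `[N-:5]=[N+:1]=[CH:4][C:7](=O)[CH2:9]Cc1cc(F)cc(F)c1`. Its carbonyl carbon C7 is bonded to the oxygen and to two carbons: C4, the diazo carbon, and C9, a methylene carbon. C4 carries one hydrogen and is bonded to N1, which is in turn bonded to the end nitrogen N5. As drawn, N1 has the formal positive charge and N5 the formal negative charge. C9 carries two hydrogens and a second methylene group, and that group bears a benzene ring with fluorine at both positions meta to the chain.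

The right side is two molecules. One is dinitrogen, `[N:5]#[N:1]`, made of N1 and N5. The other is the ketene `O=C=CCCc1cc(F)cc(F)c1`, and neither product carries a formal charge.

Now the changes, bond by bond. C4-N1 breaks, and on the right N1 and N5 have no bond to carbon. N1-N5 is drawn double on the left and rises to a triple bond. C9-C7 breaks. C9-C4 forms, and this is the one new bond between carbons. C7-C4 is single on the left and rises to a double bond. On the right, C7 has two partners, the oxygen and C4, each joined by a double bond.

The class is one in which one molecule becomes two; each reaction energy is the difference between the separate, relaxed molecules of the two sides: what the product side has, less what the reactant side has; the level is B3LYP-D3(BJ)/def2-SVP in the gas phase, for geometries and harmonic frequencies too. For this step the calculation gives a reaction energy of -20.7 kcal/mol in electronic energy and of -23.6 kcal/mol with zero-point energy: its correction is -2.9 kcal/mol. Every vibration keeps some energy even at absolute zero, its zero-point energy; where one molecule splits, some of its vibrations turn into translation and rotation of the two parts, which takes from the product side's zero-point energy. Whatever the class, over 8,144 computed steps in which one molecule becomes two, the largest with 24 non-hydrogen atoms, around a median of -3.8 kcal/mol, four in five of the corrections lie from -5.0 kcal/mol to -2.4 kcal/mol; without a class to go by, the estimate is the electronic reaction energy less 3.8 kcal/mol, give or take 1.4 kcal/mol. Within the class, over 110 counted steps, the correction has its median at -2.9 kcal/mol; -3.0 kcal/mol to -2.7 kcal/mol holds four of five; this step's own correction lies inside that range. With the class known, take 2.9 kcal/mol off a further step's electronic reaction energy to get the one with zero-point energy, with a margin of 0.2 kcal/mol (how far that range reaches from its median); the margins told here describe the correction's spread, not the reaction energy's accuracy. On this step, by the count of molecules alone, -20.7 kcal/mol less 3.8 kcal/mol gives -24.5 kcal/mol, 0.9 kcal/mol from the computed -23.6 kcal/mol: inside the count's margin of 1.4 kcal/mol. With the class's median, -20.7 kcal/mol less 2.9 kcal/mol, the estimate for this step, -23.6 kcal/mol, meets the computed value to the tenth; the nearer estimate is the class's. This step's electronic reaction energy is better taken from ωB97M-V/def2-TZVP, which on the same geometries gives -31.8 kcal/mol.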